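What has to be known first is what sits where. In `CC(=O)[C:6](C)=[CH2:3]` the alkene carbon C6 bears a methyl group and an acetyl group, and C3 is a bare methylene end. In `[N-:9]=[N+:4]=[O:2]` the chain runs N9, N4, O2, with N9 and O2 as its two ends. Each end of that chain can bond to either alkene carbon, and a ring of five atoms closes either way. That leaves two paths to tell apart.

The path with the substituted carbon at nitrogen is drawn `[N-:9]=[N+:4]=[O:2].CC(=O)[C:6](C)=[CH2:3]>>CC(=O)[C@@:6]1(C)[N:9]=[N:4][O:2][CH2:3]1`: O2-C3 and N9-C6 form, and the product is `CC(=O)[C@]1(C)CON=N1`. The path with the substituted carbon at oxygen is drawn `[N-:9]=[N+:4]=[O:2].CC(=O)[C:6](C)=[CH2:3]>>CC(=O)[C@@:6]1(C)[O:2][N:4]=[N:9][CH2:3]1`: O2-C6 and N9-C3 form, and the product is `CC(=O)[C@:6]1(C)[CH2:3][N:9]=[N:4][O:2]1`. On both paths, C3-C6 and N4-O2 drop to single bonds.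

Which of the two should one bet on from the structures alone? The forecaster reasoned that the acetyl group would draw electron density out of the double bond. It reasoned that C3 would then be the electron-deficient end. The forecaster thought that N9 would bond to C3, taking N9 for the nucleophilic end, probably wrongly, as in nitrous oxide that end is usually the oxygen. The forecaster argued that O2 would then close onto C6, mistaking C6 for the carbon better able to carry positive character, which in an enone is the β carbon, here C3. On those premises, the forecaster judged the reverse pairing to be a mismatch of polarities. The forecaster expected that the path with the substituted carbon at oxygen would have the lower barrier.

What follows is electronic energy at ωB97M-V/def2-TZVP on geometries from B3LYP-D3(BJ)/def2-SVP in the gas phase, with each barrier counted from the separated molecules, wherever nothing else is named. The blind forecast that the substituted carbon at oxygen path would have the lower barrier does not hold: the barrier in electronic energy above the separated molecules at ωB97M-V/def2-TZVP//B3LYP-D3(BJ)/def2-SVP in the gas phase on the substituted carbon at nitrogen path, 29.2 kcal/mol, and that on the substituted carbon at oxygen path, 28.8 kcal/mol, are about the same.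

How far apart do the two barriers stand? The barrier in electronic energy above the separated molecules at ωB97M-V/def2-TZVP//B3LYP-D3(BJ)/def2-SVP in the gas phase of the substituted carbon at oxygen path and that of the substituted carbon at nitrogen path lie 0.4 kcal/mol apart, which counts as about the same. Can that gap separate the paths? The substituted carbon at oxygen path and the substituted carbon at nitrogen path lie too close to name a winner. And what energy does each path come to at its end? The reaction energy in electronic energy between the separate, relaxed molecules of the two sides at ωB97M-V/def2-TZVP//B3LYP-D3(BJ)/def2-SVP in the gas phase on the substituted carbon at nitrogen path, -9.4 kcal/mol, is higher than that on the substituted carbon at oxygen path, -11.3 kcal/mol.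

What remains is to ask what differs at the transition states. In both, the acetyl carbonyl group is s-cis to the reacting C3-C6 double bond, with the reacting atoms in a ring of five atoms. Any talk of progress needs its definitions: charges are IAO charges and bond orders are Wiberg bond orders in the IAO basis, at B3LYP-D3(BJ)/def2-SVP. How far have the forming bonds come? The mean share of their change in bond order that the two forming bonds have made at the transition state of the substituted carbon at nitrogen path, 41%, and that at the transition state of the substituted carbon at oxygen path, 39%, are about the same. Does an equal share mean an equal place on the path? The transition state of the substituted carbon at nitrogen path is central, and the transition state of the substituted carbon at oxygen path is early.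

Do the two new bonds of a path move in step? The synchronicity at the transition state of the substituted carbon at nitrogen path, 0.98, is larger than that at the transition state of the substituted carbon at oxygen path, 0.75. Which bond has come further where the oxygen end meets the substituted carbon? N9-C3 is further along than O2-C6 at the transition state of the substituted carbon at oxygen path.

Where does the charge sit? The charge on O2 at the transition state of the substituted carbon at oxygen path, -0.30 e, is more negative than that at the transition state of the substituted carbon at nitrogen path, -0.26 e. The same question at N9 brings -0.17 e on N9 at the transition state of the substituted carbon at nitrogen path and -0.15 e on N9 at the transition state of the substituted carbon at oxygen path. At the two alkene carbons, the path with the substituted carbon at nitrogen shows -0.18 e on C3 at the transition state of the substituted carbon at nitrogen path and -0.03 e on C6. The path with the substituted carbon at oxygen shows -0.24 e on C3 at the transition state of the substituted carbon at oxygen path and 0.02 e on C6.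

One check remains: what do the energies of the geometry calculation itself give? The barrier in electronic energy above the separated molecules at B3LYP-D3(BJ)/def2-SVP in the gas phase on the substituted carbon at oxygen path, 22.7 kcal/mol, is lower than that on the substituted carbon at nitrogen path, 24.1 kcal/mol.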